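All four paths start from the same two molecules, the diene `CS/[CH:3]=[CH:7]/[CH:6]=[CH2:1]` and its partner `O=C(C(F)(F)F)[CH:2]=[CH2:9]`. In the diene, the methylthio group stands on C3, at one end of the chain of C3, C7, C6 and C1, and C1 is a methylene end. In the partner, C2 carries the trifluoroacetyl group and C9 is a methylene end. On every path two new carbon-carbon bonds form, and the reacting atoms form a ring of six atoms at a transition state in which the partner's carbonyl group is s-cis to the C2-C9 double bond. C6-C7 rises to a double bond. C1-C6 drops to a single bond, C7-C3 drops to a single bond, and C2-C9 drops to a single bond.

Where do the paths part? They part at the new bonds. On the meta paths C1-C2 forms and C3-C9 forms, and in the product C9 stands between the two ring carbons that bear the groups. On the ortho paths C1-C9 forms and C3-C2 forms, and the two groups stand on neighbouring ring carbons. Each orientation comes as endo and as exo. That makes four products: endo meta `CS[C@H]1C=CC[C@@H](C(=O)C(F)(F)F)C1`, exo ortho `CS[C@@H]1C=CCC[C@H]1C(=O)C(F)(F)F`, exo meta `CS[C@H]1C=CC[C@H](C(=O)C(F)(F)F)C1` and endo ortho `CS[C@@H]1C=CCC[C@@H]1C(=O)C(F)(F)F`.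

How far has each new bond come at its transition state? Here by bond order is meant the Wiberg bond order in the IAO basis, by charge the IAO charge, at B3LYP-D3(BJ)/def2-SVP. Take the meta orientation in its endo form: C1-C2 stands at 27% of its change in bond order at the transition state of the endo meta path, and C3-C9 stands at 48% of its change in bond order. The exo ortho transition state has the other pair of bonds: C1-C9 stands at 47% of its change in bond order at the transition state of the exo ortho path, and C3-C2 stands at 12% of its change in bond order. Back in the meta orientation, now in its exo form, C1-C2 stands at 29% of its change in bond order at the transition state of the exo meta path, and C3-C9 stands at 47% of its change in bond order. The endo ortho transition state carries the ortho pair again: C1-C9 stands at 46% of its change in bond order at the transition state of the endo ortho path, and C3-C2 stands at 9% of its change in bond order. Over the whole series, the transition state is early in all four paths.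

How high is each barrier? For the energies, the level is ωB97M-V/def2-TZVP//B3LYP-D3(BJ)/def2-SVP in the gas phase and the energies are given in electronic energy, unless something else is named; a barrier is counted from the separated molecules. In the calculation, in rising order of the barrier in electronic energy above the separated molecules at ωB97M-V/def2-TZVP//B3LYP-D3(BJ)/def2-SVP in the gas phase: the endo ortho path, 7.9 kcal/mol; the exo ortho path, 11.5 kcal/mol; the endo meta path, 12.8 kcal/mol; the exo meta path, 14.5 kcal/mol.

What of the two ortho paths, set side by side? The endo ortho path is favoured over the exo ortho path, of the paths computed. The computed gap is plain: the barrier in electronic energy above the separated molecules at ωB97M-V/def2-TZVP//B3LYP-D3(BJ)/def2-SVP in the gas phase of the endo ortho path lies 3.6 kcal/mol below that of the exo ortho path.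

Which new bond stands further along in each orientation? Among the meta paths, at the transition state of the endo meta path, C1-C2 is less advanced than C3-C9, and at the transition state of the exo meta path, C3-C9 is further along than C1-C2. Among the ortho paths, at the transition state of the exo ortho path, C1-C9 is further along than C3-C2, and at the transition state of the endo ortho path, C3-C2 is less advanced than C1-C9.

What charge does C3, the carbon with the methylthio group, carry at each transition state? The meta paths have C3 with a charge of -0.21 e at the transition state of the endo meta path and C3 with a charge of -0.20 e at the transition state of the exo meta path. The ortho paths have C3 with a charge of -0.22 e at the transition state of the exo ortho path and C3 with a charge of -0.24 e at the transition state of the endo ortho path.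

Now the products. For the endo meta product the calculation has a reaction energy on the endo meta path of -44.6 kcal/mol in electronic energy between the separate, relaxed molecules of the two sides at ωB97M-V/def2-TZVP//B3LYP-D3(BJ)/def2-SVP in the gas phase. The exo ortho product comes with a reaction energy on the exo ortho path of -45.5 kcal/mol in electronic energy between the separate, relaxed molecules of the two sides at ωB97M-V/def2-TZVP//B3LYP-D3(BJ)/def2-SVP in the gas phase. The exo meta product shows a reaction energy on the exo meta path of -46.4 kcal/mol in electronic energy between the separate, relaxed molecules of the two sides at ωB97M-V/def2-TZVP//B3LYP-D3(BJ)/def2-SVP in the gas phase. The endo ortho product has a reaction energy on the endo ortho path of -43.6 kcal/mol in electronic energy between the separate, relaxed molecules of the two sides at ωB97M-V/def2-TZVP//B3LYP-D3(BJ)/def2-SVP in the gas phase.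

Does the reaction energy go along with the barrier here?

Among the four paths, in every pair that differs in both, the lower barrier in electronic energy above the separated molecules at ωB97M-V/def2-TZVP//B3LYP-D3(BJ)/def2-SVP in the gas phase goes with the higher reaction energy between the separate, relaxed molecules of the two sides; in three further pairs the barrier differs though the reaction energy does not.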